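`[c:8]1(Br)[c:2](-[c:1]2[c:7](C(c3cc(OC)c(OC)c(c3)OC)=[O:3])cn(-c3ccccc3)[cH:5]2)[cH:4]ccc1`
`Clc1[c:17]([c:12]([cH:14]nc1)-[c:9]1[c:10]([CH:16]=O)sc[cH:11]1)[N:15]1CCC2(CC1)CCNC2=O`

A pyrrole ring and a benzene ring, joined by the single bond C1-C2, form the core of `[c:8]1(Br)[c:2](-[c:1]2[c:7](C(c3cc(OC)c(OC)c(c3)OC)=[O:3])cn(-c3ccccc3)[cH:5]2)[cH:4]ccc1`, case A. The pyrrole nitrogen carries a phenyl group, and the ketone leads out to a trimethoxyphenyl ring. A thiophene ring and a pyridine ring, joined by the single bond C9-C12, form the core of `Clc1[c:17]([c:12]([cH:14]nc1)-[c:9]1[c:10]([CH:16]=O)sc[cH:11]1)[N:15]1CCC2(CC1)CCNC2=O`, case B. The pyridine also carries a chlorine, and N15 is the nitrogen of a piperidine ring whose far carbon is shared in spiro fashion with a lactam ring. In each the step is the passage of two joined aromatic rings through one plane. The pairs are alike at the moving part: a five-membered ring meets a six-membered ring, and a carbonyl group sits on the five-membered side. They differ on the six-membered side, with a halogen on a benzene ring in case A and an amine on a pyridine ring in case B. They differ in the carbonyl too, a ketone in case A and an aldehyde in case B. The source of geometries and energies is a neural network potential named OrbMol v2. Start with the pyrrole and benzene pair. Next to the axis of case A, C7 bears an acyl carbon, C5 bears a hydrogen, C8 bears a bromine and C4 bears a hydrogen. Going through the plane brings C7 of case A past C4 and C5 past C8. The twist of one ring against the other of case A is about 65° at the outset, 3° at the top and about 55° at the finish. O3 is the ketone oxygen, and H4 sits on the benzene ring. At the top, where C7 of case A meets C4, O3···H4 is down to 2.10 Å. The scale is gas-phase electronic energy, from the starting form. The passage costs a climb of 7.0 kcal/mol to the saddle point for case A. A single starting conformer stands behind each barrier. The end of case A lies at 0.4 kcal/mol against the start, which counts as level. Turn now to the thiophene and pyridine pair. Of the four atoms beside the axis of case B, C10 bears an acyl carbon, C11 bears a hydrogen, C17 bears a nitrogen substituent and C14 bears a hydrogen. At the top C10 of case B faces C14 and C11 faces C17. At the top the twist of one ring against the other of case B comes to 7°; it is about 70° at the outset and about 65° at the finish. The group joined through C17-N15 of case B turns as well. H16 is the aldehyde hydrogen, and H14 sits on the pyridine ring. On the edge where C10 of case B faces C14, the closest contact at the top is H16···H14 at 1.72 Å. The path then reaches a saddle point 14.6 kcal/mol above the start for case B. The end of case B lies at 0.1 kcal/mol against the start, which counts as level. A word on where these figures stand. The potential imitates ωB97M-V with def2-TZVPD. Both paths start and end in drawings of the same bonds, with every ring intact. One transition state was computed for each molecule, and others may exist. Now set the cases side by side. From case A to case B the barrier goes up by 7.6 kcal/mol. Each ring pair also carries its own outlying groups, the phenyl and trimethoxyphenyl rings in case A, the chlorine and the spiro lactam in case B. These are different molecules, so a gap in barrier need not come from the axis alone.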